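Which bonds have to be made and broken in `c1cncc([C:3]([CH:1]=[CH2:2])=[N+:5]=[N-:8])c1>>c1cncc([C:3]2=[CH:1][CH2:2][N:8]=[N:5]2)c1`, and what does each reacting atom carry on either side?

One bond has to be made, C2-N8, and no two atoms joined on the left stand apart on the right. As drawn, from left to right, this step is a 1,5-electrocyclisation of a vinyldiazo compound to a 3H-pyrazole.

Start on the left, with a single molecule. C3 is the carbon that carries the diazo group, and it has three neighbours: N5, C1 and a pyridine ring, attached through a ring carbon that is separated from the ring nitrogen by one further carbon. The diazo group runs from C3 through N5 to N8, with a formal positive charge on N5 and a formal negative charge on N8, and N5-N8 is drawn as a double bond. On the other side of C3 stands the vinyl group: C1 bears one hydrogen, the terminal carbon C2 bears two, and C2-C1 is a double bond. The five atoms C2, C1, C3, N5 and N8 form an open chain, with C2 and N8 as its two ends.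

Now join those ends. C2-N8 forms, and this closes a five-membered ring of C3, C1, C2, N8 and N5. C2-C1 and C3-N5 each drop to a single bond, and C1-C3 rises to a double bond. N5-N8 is drawn as a double bond on the right as well, and the formal charges on N5 and N8 are gone. C2 is now a ring methylene with its two hydrogens, C1 keeps its one hydrogen, and C3 still bears the pyridine ring. No hydrogen changes its place, and the pyridine ring takes part in no drawn change.

Both barriers count from the reactant at its lowest located minimum, at B3LYP-D3(BJ)/def2-SVP in the gas phase, with geometries and harmonic frequencies of that level; in this class one molecule passes through the saddle point. Vibrations keep half a quantum each even at absolute zero: the zero-point energy; its change on the way to the saddle point goes into the barrier. A correction of -0.9 kcal/mol leads from 23.9 kcal/mol in electronic energy to 23.0 kcal/mol with zero-point energy. Over 57 counted reactions of the class: a median of -1.0 kcal/mol, -1.2 kcal/mol to -0.8 kcal/mol for four in five. For a further reaction of the class: its electronic barrier less 1.0 kcal/mol, margin 0.2 kcal/mol: enough in at least four of five counted reactions. What the median correction gives here, 22.9 kcal/mol, misses the computed 23.0 kcal/mol by 0.1 kcal/mol: inside the margin.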